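Question: for `CC(C)(C)C[CH2:4][OH:3]>>[H]/[O+:3]=[C-:4]/CC(C)(C)C.[H][H]`, how high is the barrier, what do the breaking bonds look like at the saddle point, and how did a blind forecast compare with the calculation on each item?

The forecaster thought at once of a loss of dihydrogen from a single carbon. It reasoned that both hydrogens on the carbinol carbon would depart as a pair and bond to each other. The forecaster pictured the oxygen as a helper whose lone pair should ease the electron deficiency of the divalent carbon left behind. The forecaster argued that two strong bonds from carbon to hydrogen would have to be largely given up for a single new bond between the hydrogens, and it judged that the product should lie high above the alcohol. The hydroxyl group and the alkyl chain were expected to change this only in degree, and the barrier was expected to be very costly. The forecaster inferred that a product lying so high should give a transition state that is late, with both bonds from carbon to hydrogen stretched. It also reasoned that the three-membered arrangement would be lopsided, and it expected H4a to stand further from C4 than H4b.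

Now the structures as drawn. The reactant `CC(C)(C)C[CH2:4][OH:3]` carries H4b and H4a on C4, which is also bonded to O3. On the product side stand `[H]/[O+:3]=[C-:4]/CC(C)(C)C` and `[H][H]`. C4-H4b breaks, C4-H4a breaks and H4b-H4a forms. The reacting atoms C4, H4b and H4a make a ring of three atoms at the transition state.

The geometry comes next. The calculation gives 0.95 Å for H4b-H4a and 1.27 Å for C4-H4b and 1.85 Å for C4-H4a at the transition state. On the two bonds from C4 to hydrogen: C4-H4a at the transition state, 1.85 Å, is longer than C4-H4b, 1.27 Å.

For the electronic side a convention is needed: the charges are IAO charges and the bond orders are of Wiberg's kind, in the IAO basis, at B3LYP-D3(BJ)/def2-SVP on the data set's geometries. The calculation gives a C4-H4b bond order of 0.56 at the transition state and a C4-H4a bond order of 0.48, beside an H4b-H4a bond order of 0.39. The neighbouring bond to oxygen shows a C4-O3 bond order of 1.21. On how far each bond has come: H4b-H4a has made 39% of its change in bond order, C4-H4b has made 40% of its change in bond order, and C4-H4a has made 49% of its change in bond order. As an overall figure, on average the three forming and breaking bonds stand at 43% of their change in bond order. The charges the calculation gives are -0.02 e on C4, 0.13 e on H4b and -0.09 e on H4a.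

The energies remain. Throughout, energies are given in electronic energy at B3LYP-D3/TZVP in the gas phase, unless something else is named, and a barrier is counted from the reactant as the data set optimised it on its own. Bond orders and charges are ours, at B3LYP-D3(BJ)/def2-SVP on the geometries of the RGD1 data set; the energies are that set's own, at B3LYP-D3/TZVP; the set assigned the saddle point to this reaction with a trained classifier, and it reports no path followed from it at a DFT level. For the forward direction the calculation gives a barrier in electronic energy at B3LYP-D3/TZVP in the gas phase (above the reactant as the data set optimised it on its own) that comes to 87.2 kcal/mol. For the balance of the two sides it gives a reaction energy in electronic energy at B3LYP-D3/TZVP in the gas phase (between the molecules of the two sides, each as the data set optimised it on its own) that comes to 75.3 kcal/mol. For the way back it gives a 12.0 kcal/mol reverse barrier in electronic energy at B3LYP-D3/TZVP in the gas phase (above the separate products, each as the data set optimised it on its own).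

The verdicts follow, item by item. On the barrier: the blind forecast of 87.0 kcal/mol for the barrier in electronic energy at B3LYP-D3/TZVP in the gas phase (above the reactant as the data set optimised it on its own) came out 0.2 kcal/mol too low, which counts as a hit. On the bond to H4b: the blind forecast of 1.45 Å for C4-H4b at the transition state came out 0.18 Å too long. On the bond to H4a: the forecast of 1.70 Å for C4-H4a came out 0.15 Å too short, which counts as a hit. On the position of the saddle point: the blind forecast that the transition state would be late does not hold: the transition state is central.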